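In the reactant `N[C:3](=O)[CH2:7]/[C:1](N)=[N:6]/O`, the methylene carbon C7 stands between two functional carbons. On one side it is bonded to C3, the carbonyl carbon of a primary amide; on the other side it is bonded to C1, which carries an amino group and is doubly bonded to N6. The nitrogen N6 bears a hydroxyl group. In the product `N[C:3](=O)[N:6](O)[C:1](N)=[CH2:7]`, the carbamoyl group sits on N6, and C7 is a terminal methylene carbon. The changes can be read from the two drawings. C3-N6 forms. C7-C3 breaks. C7-C1 rises to a double bond. C1-N6 drops to a single bond. The four reacting atoms C3, C7, C1 and N6 form a ring of four atoms at the transition state. The step moves the carbamoyl group from one end of the chain of C7, C1 and N6 to the other end.

From the structures alone, the forecaster reasoned that the lone pair on N6 could attack the carbonyl carbon while the carbonyl oxygen takes up electron density. It also thought that the small ring, the amide nitrogen on C3 and the poorly stabilised leaving carbon C7 should all make the climb costly, and it expected a high barrier on that account. The forecaster judged the product to be the less stable arrangement, so that the transition state should lie toward the product side, that is late. The forecaster argued that the old carbon-carbon bond would weaken only once C3 had become partly tetrahedral, so that C3-N6 should change before C7-C3. This separation was expected to be strong enough that the path would divide into a bond-forming stage and a bond-breaking stage.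

Following the path calls for two conventions. For the energies, what follows is electronic energy at B3LYP-D3(BJ)/def2-SVP in the gas phase wherever nothing else is named, with each barrier counted from the minimum at the reactant end of the path. For the bonds, the bond orders are of Wiberg's kind, in the IAO basis and the charges are IAO charges.

The place to look at on the way up is the top of the profile, where the carbamoyl carbon C3 is held between N6 and C7: 47% into the stretch of the path in which the bonds change, the electronic energy at B3LYP-D3(BJ)/def2-SVP in the gas phase stands at 61.6 kcal/mol above the minimum at the reactant end of the path; C3-N6 is 1.57 Å long (bond order 0.72), C7-C3 is 1.99 Å long (0.49). The height of this point is the barrier of the step, and the calculation gives a barrier of 61.6 kcal/mol in electronic energy above the minimum at the reactant end of the path at B3LYP-D3(BJ)/def2-SVP in the gas phase. A single-point energy on the same geometry yields a barrier of 61.4 kcal/mol in electronic energy above the minimum at the reactant end of the path at ωB97M-V/def2-TZVP//B3LYP-D3(BJ)/def2-SVP in the gas phase. On the height of the climb, the blind forecast of 42.0 kcal/mol for the barrier in electronic energy above the minimum at the reactant end of the path at B3LYP-D3(BJ)/def2-SVP in the gas phase was 19.6 kcal/mol too low.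

Where does the saddle point lie among the bond changes? The blind forecast that the transition state would be late does not hold: judged by how far the bond changes have come, the transition state is central. Regarding the two bonds to C3 there, at the transition state, C3-N6 is further along than C7-C3. Turning to the sequence along the whole path: the blind forecast that C3-N6 would change before C7-C3 along the path has the numbers leaning in its favour: they put C3-N6 ahead, though not by enough on every measure for a firm call. The forecast that the path would run in two stages does not hold: the path has a single stage.

What remains is the product end, where the carbamoyl group is attached to N6 and the distance from C3 to the methylene carbon is the thing to read: 100% into the stretch of the path in which the bonds change, the electronic energy at B3LYP-D3(BJ)/def2-SVP in the gas phase stands at 19.5 kcal/mol above the minimum at the reactant end of the path; C3-N6 is 1.45 Å long (bond order 0.95), C7-C3 is 2.78 Å long (0.00).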